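Student: When this four-membered ring opens, which bonds change, and how high is the barrier?

Tutor: Good question, and we can take it slowly, starting from the drawing. Begin at the reactant end of the path, with the ring as drawn: `C[C@H]1C(=O)C=C1c1cccc(C(F)(F)F)c1`. Four carbons make up the ring, and the labelled form `C[C@H:2]1[C:7](=O)[CH:8]=[C:5]1c1cccc(C(F)(F)F)c1` tells us which is which. C7 is the carbonyl carbon, with its oxygen outside the ring. C2 is bonded to C7 and carries the methyl group and one hydrogen. C5 is bonded to C2 and carries the benzene ring with the trifluoromethyl group. C8 carries one hydrogen, stands between C7 and C5, and is joined to C5 by the ring's carbon-carbon double bond.

Now set the two ends side by side: `C[C@H:2]1[C:7](=O)[CH:8]=[C:5]1c1cccc(C(F)(F)F)c1>>C/[CH:2]=[C:5](\c1cccc(C(F)(F)F)c1)[CH:8]=[C:7]=O`. As drawn, from left to right, this step is an electrocyclic ring opening of a cyclobutenone to a vinylketene.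

Reading the drawing from left to right, one bond breaks, C7-C2, so the ring is gone. The carbons now form an open chain running from C2 through C5 and C8 to C7, and C7 keeps its oxygen. Other bonds are drawn differently on the two sides as well. C7-C8 rises to a double bond. C5-C2 rises to a double bond. C8-C5 drops to a single bond. The methyl group stays on C2, and the benzene ring stays on C5.

That much can be read from the drawing alone; the barrier takes a calculation. To follow the path in numbers, we need its terms: the level is B3LYP-D3(BJ)/def2-SVP in the gas phase and the energies are given in electronic energy, unless something else is named; a barrier is counted from the minimum at the reactant end of the path. As for the bonds, the charges are IAO charges and the bond orders are of Wiberg's kind, in the IAO basis.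

The bond to watch is C7-C2, the one that breaks. How long is C7-C2 at the middle of the stretch in which the bonds change? 50% into the stretch of the path in which the bonds change, the electronic energy at B3LYP-D3(BJ)/def2-SVP in the gas phase stands at 24.9 kcal/mol above the minimum at the reactant end of the path; C7-C2 is 2.08 Å long (bond order 0.45). Where does the transition state lie? The transition state comes at 52% of the stretch of the path in which the bonds change. Judged by how far the bond change has come at the transition state, 56% (under 40% early, over 60% late), the transition state is central; the per cent of the stretch says where it lies on the way, which is another measure. Along the path the bonds change in one stage. How high is the barrier? The calculation finds a 24.9 kcal/mol barrier in electronic energy above the minimum at the reactant end of the path at B3LYP-D3(BJ)/def2-SVP in the gas phase. Beside it stands a 27.7 kcal/mol barrier in electronic energy above the minimum at the reactant end of the path at ωB97M-V/def2-TZVP//B3LYP-D3(BJ)/def2-SVP in the gas phase.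

And on the other side of the transition state, how long is C7-C2? 98% into the stretch of the path in which the bonds change, the electronic energy at B3LYP-D3(BJ)/def2-SVP in the gas phase stands at 14.3 kcal/mol above the minimum at the reactant end of the path; C7-C2 is 2.49 Å long (bond order 0.10). The point at 98% of that stretch is not the path's end: its energy stands 12.7 kcal/mol above the minimum at the product end of the path. Last comes a reaction energy in electronic energy between the minima at the two ends of the path at B3LYP-D3(BJ)/def2-SVP in the gas phase that comes to 1.6 kcal/mol.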